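Let us read the two drawings before anything else. The diene `[CH2:5]=[CH:8]/[CH:7]=[CH:2]/F` carries a fluorine on C2, and its other terminus, C5, is a plain methylene end. C7 and C8 sit between them and bear only hydrogen. The partner `O=C1[CH:9]=[CH:6]C(=O)C(Cl)=C1` is a six-membered ring with two carbonyl groups and two ring double bonds. One of these double bonds carries the chlorine. The one that reacts, C9-C6, bears only hydrogens, and each of its carbons stands next to a carbonyl carbon. The carbonyl next to C6 is also the one next to the chlorinated carbon.

Now we go to the product `O=C1C(Cl)=CC(=O)[C@H:9]2[CH2:5][CH:8]=[CH:7][C@@H:2](F)[C@@H:6]12` and read off what has to happen. C5-C9 forms and C2-C6 forms, so the fluorinated carbon ends up bonded to C6. C5-C8 drops to a single bond, C7-C2 drops to a single bond, and C9-C6 drops to a single bond. C8-C7 rises to a double bond. At the saddle point the reacting atoms form a ring of six atoms, and the approach is endo.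

We need an energy convention before we go on: the level is B3LYP-D3(BJ)/def2-SVP in the gas phase and the energies are given in electronic energy, unless something else is named; a barrier is counted from the separated molecules. The saddle point and the minima on both sides were optimised there, and each of the other two levels is a single point on those structures.

What stays open is this. How high is the barrier of this step? How far does the number differ when we go to each of the other levels?

We take the shifts before the barriers. For the same functional name without the added term, set against B3LYP-D3(BJ)/def2-SVP, B3LYP/def2-SVP//B3LYP-D3(BJ)/def2-SVP raises the barrier, counted from the separated molecules, by 12.5 kcal/mol, both in electronic energy in the gas phase. For the remaining level on our board, set against B3LYP-D3(BJ)/def2-SVP, ωB97X-D/def2-SVP//B3LYP-D3(BJ)/def2-SVP raises the barrier, counted from the separated molecules, by 4.2 kcal/mol, both in electronic energy in the gas phase.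

Now the barriers themselves, written out in that order: the barrier in electronic energy above the separated molecules in the gas phase, always with the saddle point and the minima on both sides as optimised at B3LYP-D3(BJ)/def2-SVP, comes to 6.3 kcal/mol at B3LYP-D3(BJ)/def2-SVP, 18.8 kcal/mol at B3LYP/def2-SVP and 10.5 kcal/mol at ωB97X-D/def2-SVP.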